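Which bonds have to be made and broken in `COC(=O)CC(=O)[N:4]1[CH:3]=[CH:2][CH2:6]1>>COC(=O)CC(=O)/[N:4]=[CH:3]/[CH:2]=[CH2:6]`? One bond breaks: N4-C6. No new bond forms between atoms that were apart. Three more bonds change as the structures are drawn: N4-C3 rises to a double bond, C2-C6 rises to a double bond, and C3-C2 drops to a single bond. In the reactant, N4, C3, C2 and C6 form a ring of four atoms, and N4 carries an acyl group that ends in a methyl ester. In the product, the same four atoms stand in an open chain.

As drawn, from left to right, this step is a ring opening of N-acyl-2-azetines to N-acyl-1-azadienes.

What has to be known before any number is trusted? The first thing is where the structures come from. The saddle point and the minima on both sides were optimised at B3LYP-D3(BJ)/def2-SVP, and every other level here is a single point on those structures. Three questions remain open. How high is the barrier? How far does that number differ from level to level? What reaction energy belongs to each level? Here the level is B3LYP-D3(BJ)/def2-SVP in the gas phase, energies are told in electronic energy and a barrier is measured from the reactant at its lowest located minimum, save where something else is named.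

The shifts come first, each one a separate check. The first check is this: from B3LYP-D3(BJ)/def2-SVP to B3LYP/6-31G(d)//B3LYP-D3(BJ)/def2-SVP the barrier, counted from the reactant at its lowest located minimum, falls by 2.0 kcal/mol; both barriers are in electronic energy in the gas phase. A second check stays with the same basis set: from B3LYP-D3(BJ)/def2-SVP to B3LYP-D3(BJ)/6-31G(d)//B3LYP-D3(BJ)/def2-SVP the barrier, counted from the reactant at its lowest located minimum, falls by 1.8 kcal/mol; both barriers are in electronic energy in the gas phase. What does another functional do on that basis set? In the calculation, from B3LYP-D3(BJ)/def2-SVP to M06-2X/6-31G(d)//B3LYP-D3(BJ)/def2-SVP the barrier, counted from the reactant at its lowest located minimum, rises by 4.4 kcal/mol; both barriers are in electronic energy in the gas phase. And what does another basis set do under that functional? Here, from B3LYP-D3(BJ)/def2-SVP to M06-2X/def2-TZVP//B3LYP-D3(BJ)/def2-SVP the barrier, counted from the reactant at its lowest located minimum, rises by 4.5 kcal/mol; both barriers are in electronic energy in the gas phase. One level with a third functional name remains to be checked: from B3LYP-D3(BJ)/def2-SVP to ωB97M-V/def2-TZVP//B3LYP-D3(BJ)/def2-SVP the barrier, counted from the reactant at its lowest located minimum, rises by 2.4 kcal/mol; both barriers are in electronic energy in the gas phase.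

Now the barriers themselves, in the same order: keeping the structures of the saddle point and of the minima on both sides as B3LYP-D3(BJ)/def2-SVP gave them, the barrier in electronic energy above the reactant at its lowest located minimum in the gas phase is 32.6 kcal/mol at B3LYP-D3(BJ)/def2-SVP, 30.6 kcal/mol at B3LYP/6-31G(d), 30.8 kcal/mol at B3LYP-D3(BJ)/6-31G(d), 37.0 kcal/mol at M06-2X/6-31G(d), 37.1 kcal/mol at M06-2X/def2-TZVP and 35.0 kcal/mol at ωB97M-V/def2-TZVP.

What about the other end of the path, the open chain against the ring? The geometry's own level gives a -11.6 kcal/mol reaction energy between the reactant and the product, each at its lowest located minimum, in electronic energy at B3LYP-D3(BJ)/def2-SVP in the gas phase. The first two single points bring a -14.5 kcal/mol reaction energy between the reactant and the product, each at its lowest located minimum, in electronic energy at B3LYP/6-31G(d)//B3LYP-D3(BJ)/def2-SVP in the gas phase and a -13.4 kcal/mol reaction energy between the reactant and the product, each at its lowest located minimum, in electronic energy at B3LYP-D3(BJ)/6-31G(d)//B3LYP-D3(BJ)/def2-SVP in the gas phase. The next two bring a -10.1 kcal/mol reaction energy between the reactant and the product, each at its lowest located minimum, in electronic energy at M06-2X/6-31G(d)//B3LYP-D3(BJ)/def2-SVP in the gas phase and a -11.2 kcal/mol reaction energy between the reactant and the product, each at its lowest located minimum, in electronic energy at M06-2X/def2-TZVP//B3LYP-D3(BJ)/def2-SVP in the gas phase. The remaining single point brings a -11.9 kcal/mol reaction energy between the reactant and the product, each at its lowest located minimum, in electronic energy at ωB97M-V/def2-TZVP//B3LYP-D3(BJ)/def2-SVP in the gas phase.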